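`CO[CH2:6][C@@H:7](C=O)[O:2][C:3](SC)=[S:9]>>CO/[CH:6]=[CH:7]\C=O.CS[C:3](=[O:2])[SH:9]`

`CS[C:3](=[S:9])[O:2][C@H:7](C=O)[CH2:6]C(F)(F)F>>CS[C:3]([SH:9])=[O:2].O=C/[CH:7]=[CH:6]\C(F)(F)F`

The two reactions shown share their class: either one, taken from left to right as drawn, is a Chugaev elimination.

One change between the two: the group on C6 is a methoxy group in the methoxy member and a trifluoromethyl group in the trifluoromethyl member. In the first, the group's oxygen is bonded to C6; in the second, the group's carbon is.

Left-hand side of each member: one molecule. C7 carries an aldehyde group and O2, O2 is bonded to C3, and C3 carries a methylthio group and is double-bonded to S9. C6, next to C7, carries H6.

Right-hand side of each member: two molecules, an unsaturated aldehyde containing C6 and C7, and a small molecule built around C3 that holds O2, S9 and H6.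

Bond changes, the same in both members: H6-S9 is the new bond, while H6-C6 and C7-O2 are gone. C6-C7 rises to a double bond, O2-C3 rises to a double bond, and C3-S9 drops to a single bond.

Where the changed group sits: directly on C6, an atom whose bonds change, on both sides. On the left, C6 also holds H6. On the right, the group stands on one end of the new double bond in the aldehyde. The molecule built around C3 has no part of it.

Either member's reaction energy is a difference between the separate, relaxed molecules of the two sides: right-hand side less left-hand side; neither the kind of energy nor the level changes: each number is an electronic reaction energy at B3LYP-D3(BJ)/def2-SVP; reaction energies are ranked with their signs, the more negative being the lower, and not ranked at 1.0 kcal/mol or less apart; structures are not part of the comparison: reactants and products are the gas-phase ones in both media.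

For the reaction energy in the gas phase the calculation returns 3.8 kcal/mol for the methoxy member and 18.4 kcal/mol for the trifluoromethyl member, so that the methoxy member lies 14.6 kcal/mol lower.

Taken in a conductor-like polarizable continuum model of toluene, the reaction energy is 1.5 kcal/mol in the methoxy member's case and 17.3 kcal/mol in the trifluoromethyl member's; the methoxy member's reaction energy is the lower of the two, by 15.8 kcal/mol.

The difference, the trifluoromethyl member's reaction energy less the methoxy member's, is what a formal exchange would cost or give: the trifluoromethyl member's reaction forwards together with the methoxy member's backwards.

Between the gas phase and the conductor-like model of toluene the shifts in reaction energy are -2.3 kcal/mol for the methoxy member, -1.1 kcal/mol for the trifluoromethyl member; with its sign, the difference is +14.6 kcal/mol before and +15.8 kcal/mol after the change, 1.2 kcal/mol apart.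

For 124 counted pairs from 141 reactions of the class, this change of medium shifts a reaction energy by 0.8 kcal/mol and the difference within a pair by 0.3 kcal/mol, median sizes; in eight pairs out of ten the difference changes by at most 0.6 kcal/mol; a lower member is named in the gas phase in 96 pairs; in the conductor-like model of toluene that member stays lower in 90, gives way in none, and the call is too close in 6; the pairs counted for the class include this pair.

On a further pair from this class, take the difference as it stands in the gas phase and use that value in the conductor-like model of toluene: eight pairs out of ten stay within 0.6 kcal/mol; the lower member stays the lower in 90 of 96 pairs that can be ranked; single reaction energies are shifted at least twice as much, 0.8 kcal/mol against 0.3 kcal/mol in the median; the counts compare one setting with the other and give no verdict on the continuum model.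

This pair's own difference changes by 1.2 kcal/mol between the two settings, outside the rule's 0.6 kcal/mol; the ranking is the same both times: the methoxy member lies lower in the gas phase and in the conductor-like model of toluene.

How often such an estimate holds was counted on some computed cases of the class; for further cases it may hold less often.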